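`O=[S:1]1(=O)[CH2:9][CH:10]=[CH:2][CH:8]=[C:4](C(F)(F)F)[CH2:7]1>>O=[S:1]=O.FC(F)(F)[C:4](/[CH:8]=[CH:2]\[CH:10]=[CH2:9])=[CH2:7]`

`COC(=O)[C:4]1=[CH:8][CH:2]=[CH:10][CH2:9][S:1](=O)(=O)[CH2:7]1>>COC(=O)[C:4](/[CH:8]=[CH:2]\[CH:10]=[CH2:9])=[CH2:7].O=[S:1]=O`

Taken from left to right as drawn, the one reaction is a cheletropic loss of sulfur dioxide from a 2,7-dihydrothiepine 1,1-dioxide to a hexa-1,3,5-triene whose middle double bond is cis along the chain and so is the other.

One group separates the two reactions: C4 carries a trifluoromethyl group in the trifluoromethyl member and a methoxycarbonyl group in the methoxycarbonyl member. On the left-hand side of each reaction stands a single molecule, a seven-membered ring of S1, C9, C10, C2, C8, C4 and C7, with two oxygen atoms on S1, methylene carbons at C9 and C7 flanking the sulfur, and double bonds at C10-C2 and C8-C4. On the right-hand side stand two molecules: sulfur dioxide, which holds S1 and its two oxygen atoms, and an open chain of six carbons running C7, C4, C8, C2, C10, C9. The same bonds change in both members. C9-S1 and C7-S1 break, and the ring is gone. C9-C10, C2-C8 and C4-C7 each rise to a double bond; C10-C2 and C8-C4 each drop to a single bond. The changed group sits on C4 on both sides: on an atom whose own bonds change, and next to C7, where a bond to S1 breaks. On the right-hand side C4 is an inner carbon of the chain, with C7 as the methylene end beside it.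

For both members the reaction energy is taken between the separate, relaxed molecules of the two sides, right-hand side less left-hand side; neither the level nor the medium changes: each number is a reaction energy at B3LYP-D3(BJ)/def2-SVP in the gas phase; lower means further towards the negative; at 1.0 kcal/mol or less apart, two reaction energies are too close to call; reactants and products keep the structures optimised at B3LYP-D3(BJ)/def2-SVP, where their harmonic frequencies are computed as well; free energy is meant at 298.15 K, with each molecule as an ideal gas at 1 atm; where one molecule becomes two, vibration is traded for the free motion of a further molecule, and the entropy so gained puts the reaction energy in free energy below the electronic one. The reaction energies in electronic energy are 14.1 kcal/mol (the trifluoromethyl member) and 18.1 kcal/mol (the methoxycarbonyl member), so that the trifluoromethyl member lies 4.0 kcal/mol lower. For the reaction energy in free energy the calculation returns -3.2 kcal/mol for the trifluoromethyl member and -0.2 kcal/mol for the methoxycarbonyl member; the two differ by 3.0 kcal/mol, with the trifluoromethyl member the lower. The difference, the methoxycarbonyl member's reaction energy less the trifluoromethyl member's, is itself a reaction energy: that of a formal exchange, the methoxycarbonyl member's reaction run forwards and the trifluoromethyl member's run backwards. The trifluoromethyl member's reaction energy shifts by -17.3 kcal/mol between electronic energy and free energy; the methoxycarbonyl member's shifts by -18.3 kcal/mol: the difference goes from +4.0 kcal/mol to +3.0 kcal/mol, a change of 1.0 kcal/mol. The count for this class covers 128 pairs built from 92 reactions: this change of the kind of energy shifts a reaction energy by 17.9 kcal/mol and the difference within a pair by 0.3 kcal/mol, median sizes; in eight pairs out of ten the difference changes by at most 0.7 kcal/mol; for the 82 pairs that can be ranked in electronic energy, the ranking in free energy is the same in 75, reversed in none and too close to call in 7; this pair was itself counted. If the pair is a new one of this class, the difference in electronic energy is kept as the estimate in free energy, with 0.7 kcal/mol either way covering eight cases out of ten; the lower member stays the lower in 75 of 82 pairs that can be ranked; single reaction energies are shifted at least twice as much, 17.9 kcal/mol against 0.3 kcal/mol in the median; the 0.7 kcal/mol reflects how the differences scatter, not how accurate the harmonic treatment is. This pair's own difference changes by 1.0 kcal/mol between the two settings, outside the rule's 0.7 kcal/mol; in electronic energy as in free energy, the lower reaction energy belongs to the trifluoromethyl member.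

How often such an estimate holds was counted on some computed cases of the class; for further cases it may hold less often.

B3LYP-D3(BJ)/def2-SVP puts the electronic reaction energies too low: on the same geometries ωB97M-V/def2-TZVP gives +22.8 kcal/mol for the trifluoromethyl member and +24.7 kcal/mol for the methoxycarbonyl member. In free energy, by the same corrections as above, they become +5.5 kcal/mol for the trifluoromethyl member and +6.4 kcal/mol for the methoxycarbonyl member, so there the two reaction energies are too close to rank. In free energy each step is therefore uphill, not downhill.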